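Two groups beside the reacting atoms stand out in the drawing `O=C(C(F)(F)F)[C:7]#[N+:4][S-:3].CO[C@@H](C)[CH:1]=[O:2]>>CO[C@@H](C)[C@H:1]1[C:7](C(=O)C(F)(F)F)=[N:4][S:3][O:2]1`: a trifluoroacetyl group on C7, and on C1 a carbon that carries a methoxy group, a methyl group and a hydrogen.

As drawn, from left to right, this step is a 1,3-dipolar cycloaddition of a nitrile sulfide to a carbonyl group.

This way round is one of two ways in which these two partners could add; calculation alone does not settle which way such partners take in an experiment.

The partner `O=C([C:7]#[N+:4][S-:3])C(F)(F)F` is an open chain of C7, N4 and S3, with the trifluoroacetyl group at its carbon end. C7 is triple-bonded to N4, N4 carries a formal positive charge, and S3, the end of the chain, carries a formal negative charge. C7 bears no hydrogen. The partner `CO[C@@H](C)[CH:1]=[O:2]` is an aldehyde: C1 carries one hydrogen and a double bond to O2, and the carbon next to C1 is a stereocentre, drawn with a set configuration.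

The product `CO[C@@H](C)[C@@H:1]1[O:2][S:3][N:4]=[C:7]1C(=O)C(F)(F)F` contains a five-membered ring. C7-C1 is a new bond, between the carbon of the chain and the aldehyde carbon. The other new bond is S3-O2, between the sulfur end of the chain and the aldehyde oxygen. C1-O2 drops to a single bond. C7-N4, triple in the starting chain, is drawn double in the product. The formal charges on N4 and S3 are gone. C1 now bears hydrogen, O2, C7 and the side chain with the methoxy group, and it is drawn as a new stereocentre. Around C7 in the product stand C1, the trifluoroacetyl group and the double bond to N4.

The energies are electronic, in the gas phase; one set of geometries, optimised at B3LYP-D3(BJ)/def2-SVP, serves both levels; by reaction energy is meant the difference between the separate, relaxed molecules of the two sides.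

This step's reaction energy reads -23.6 kcal/mol at B3LYP-D3(BJ)/def2-SVP and -36.3 kcal/mol at ωB97M-V/def2-TZVP, a shift of -12.7 kcal/mol.

Over 63 counted steps of this class, the shift has its median at -8.3 kcal/mol; -10.0 kcal/mol to -6.9 kcal/mol holds eight of ten; not among those counted, this step lies under that span.

For a further step of this class, its reaction energy at B3LYP-D3(BJ)/def2-SVP less 8.3 kcal/mol stands for the one at ωB97M-V/def2-TZVP, allowing 1.7 kcal/mol, as far as that span reaches from the median; that margin is on the change of level alone.

Worked on this step, -23.6 kcal/mol less 8.3 kcal/mol makes -31.9 kcal/mol, against -36.3 kcal/mol at ωB97M-V/def2-TZVP; 4.4 kcal/mol apart, outside the margin.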